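`c1ccc([N+:3](=[CH2:1])[O-:5])cc1.FC[C:7]#[CH:8]>>FC[C:7]1=[CH:8][O:5][N:3](c2ccccc2)[CH2:1]1`

`CC[N+:3](=[CH2:1])[O-:5].FC[C:7]#[CH:8]>>CC[N:3]1[CH2:1][C:7](CF)=[CH:8][O:5]1`

As drawn, from left to right, either reaction is a 1,3-dipolar cycloaddition of a nitrone to an alkyne.

The phenyl member and the ethyl member share one alkyne and one three-atom nitrone core. The alkyne has a terminal C8, bearing hydrogen, triply bonded to C7, and C7 carries a fluoromethyl group. In the nitrone, a methylene carbon C1 is doubly bonded to N3, which has a formal positive charge, and N3 is singly bonded to O5, which has a formal negative charge. In both members two bonds form: C1-C7 joins the methylene end to the inner alkyne carbon, and O5-C8 joins the oxygen to the terminal one. C1-N3 drops to a single bond, and C7-C8 becomes a double bond. The one group that differs is the substituent on N3: a phenyl ring bonded through a ring carbon in the phenyl member, an ethyl group bonded through its methylene carbon in the ethyl member. N3 forms no new bond; it is directly bonded to C1 and O5, the two nitrone atoms that form one. Each product is a neutral ring of five atoms, in the order O5, N3, C1, C7, C8, with a C7-C8 double bond, the fluoromethyl group on C7 and the phenyl or ethyl group on N3.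

One set of geometries, from the gas phase, serves both media; all barriers here are electronic energies from one level, B3LYP-D3(BJ)/def2-SVP; the zero of both barriers is the separated molecules; no lower barrier is named where the two lie within 1.0 kcal/mol. In the gas phase one finds a barrier of 2.4 kcal/mol for the phenyl member and of 5.2 kcal/mol for the ethyl member; between the two lies a gap of 2.8 kcal/mol, the phenyl member being the lower. In a conductor-like polarizable continuum model of acetonitrile the calculation gives 6.5 kcal/mol for the phenyl member and 9.5 kcal/mol for the ethyl member: the phenyl member has the lower barrier, by 3.0 kcal/mol. With the change of medium the phenyl member's barrier moves by +4.1 kcal/mol and the ethyl member's by +4.3 kcal/mol; taken as the ethyl member's barrier less the phenyl member's, the gap is +2.8 kcal/mol in the gas phase and +3.0 kcal/mol in the conductor-like model of acetonitrile, a move of 0.2 kcal/mol. Across 334 counted pairs of 339 reactions in this class, the same change of medium moves a barrier by 4.0 kcal/mol in the median and a pair's gap by 0.4 kcal/mol, sizes without sign; eight of ten gaps move by 0.8 kcal/mol or less; 224 of the pairs have a gap that is called in the gas phase: in the conductor-like model of acetonitrile the order is kept in 197 of these, turned round in 1 and too close to call in 26; the count takes in this pair too. As for a further pair of this class, the gap in the conductor-like model of acetonitrile is usually found within 0.8 kcal/mol of the gap in the gas phase; a single barrier is another matter: its median move, 4.0 kcal/mol, is at least twice the gap's, 0.4 kcal/mol; these numbers are on the change of medium alone, not on how true the continuum model is. Here the gap moves by 0.2 kcal/mol, which is within the allowance of 0.8 kcal/mol; and the order stands: the lower barrier is the phenyl member's in the gas phase and in the conductor-like model of acetonitrile.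

How often such an estimate holds was counted on some computed cases of the class; for further cases it may hold less often.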